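`C[N:7](C)Cc1ccoc1.CC(=O)[CH2:3][Br:9]`

N7 carries two methyl groups and a methylene group that leads to a furan ring. C3 is a methylene carbon that bears Br9 and stands next to the carbonyl group of a ketone. The step as drawn is `C[N:7](C)Cc1ccoc1.CC(=O)[CH2:3][Br:9]>>CC(=O)[CH2:3][N+:7](C)(C)Cc1ccoc1.[Br-:9]`. The step drawn here, read from left to right, is a Menshutkin reaction (an amine with an alkyl halide). N7-C3 forms and C3-Br9 breaks, and on the right-hand side the nitrogen has a formal positive charge and the bromine stands alone as bromide.

From these structures alone one would expect a ready substitution. The forecaster reasoned that N7 should be a good donor with two methyl groups beside its lone pair. It reasoned that the carbonyl group next to C3 should make this primary carbon an excellent substitution site. The forecaster expected the polar continuum to lower the barrier further by solvating the separating charges. For the products the forecaster expected a downhill reaction energy since the new carbon-nitrogen bond should be strong and the ion pair should be well solvated.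

How high is the saddle point of this step? The answer depends on the kind of energy and on the point from which the count starts. Barriers are counted from the separated molecules; the geometries were optimised in that medium too; unless something else is named they are given in electronic energy, in a conductor-like polarizable continuum model of acetonitrile, at ωB97M-V/def2-TZVP//B3LYP-D3(BJ)/ma-def2-SVP (with p functions on hydrogen). On this footing the calculation gives an 8.9 kcal/mol barrier in electronic energy above the separated molecules at ωB97M-V/def2-TZVP//B3LYP-D3(BJ)/ma-def2-SVP (with p functions on hydrogen) in a conductor-like polarizable continuum model of acetonitrile. The blind forecast of 15.0 kcal/mol for the barrier in electronic energy above the separated molecules at ωB97M-V/def2-TZVP//B3LYP-D3(BJ)/ma-def2-SVP (with p functions on hydrogen) in a conductor-like polarizable continuum model of acetonitrile was 6.1 kcal/mol too high.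

Zero-point energy is the vibrational energy that a molecule keeps even in its lowest vibrational state. With this term included, the computed saddle point stands at a 10.6 kcal/mol barrier in electronic energy with zero-point energy above the separated molecules at ωB97M-V/def2-TZVP//B3LYP-D3(BJ)/ma-def2-SVP (with p functions on hydrogen) in a conductor-like polarizable continuum model of acetonitrile. The next kind of energy brings a 10.5 kcal/mol barrier in enthalpy above the separated molecules at ωB97M-V/def2-TZVP//B3LYP-D3(BJ)/ma-def2-SVP (with p functions on hydrogen) in a conductor-like polarizable continuum model of acetonitrile. Thermal free energy then enters as a 23.1 kcal/mol barrier in free energy (harmonic, 1 atm) above the separated molecules at ωB97M-V/def2-TZVP//B3LYP-D3(BJ)/ma-def2-SVP (with p functions on hydrogen) in a conductor-like polarizable continuum model of acetonitrile. A different handling of the low vibrational modes leads to a 24.1 kcal/mol barrier in free energy (low modes after Grimme, 1 atm) above the separated molecules at ωB97M-V/def2-TZVP//B3LYP-D3(BJ)/ma-def2-SVP (with p functions on hydrogen) in a conductor-like polarizable continuum model of acetonitrile. The change of standard state brings a 22.2 kcal/mol barrier in free energy (low modes after Grimme, 1 M) above the separated molecules at ωB97M-V/def2-TZVP//B3LYP-D3(BJ)/ma-def2-SVP (with p functions on hydrogen) in a conductor-like polarizable continuum model of acetonitrile. Its harmonic counterpart is a 21.2 kcal/mol barrier in free energy (harmonic, 1 M) above the separated molecules at ωB97M-V/def2-TZVP//B3LYP-D3(BJ)/ma-def2-SVP (with p functions on hydrogen) in a conductor-like polarizable continuum model of acetonitrile.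

The same saddle point also shows a 13.6 kcal/mol barrier in electronic energy above the complex of the two partners at ωB97M-V/def2-TZVP//B3LYP-D3(BJ)/ma-def2-SVP (with p functions on hydrogen) in a conductor-like polarizable continuum model of acetonitrile. The counterpart for the heat content is a 13.4 kcal/mol barrier in enthalpy above the complex of the two partners at ωB97M-V/def2-TZVP//B3LYP-D3(BJ)/ma-def2-SVP (with p functions on hydrogen) in a conductor-like polarizable continuum model of acetonitrile. On the same zero the free-energy treatment with the adjusted low modes comes out as a 14.5 kcal/mol barrier in free energy (low modes after Grimme, 1 M) above the complex of the two partners at ωB97M-V/def2-TZVP//B3LYP-D3(BJ)/ma-def2-SVP (with p functions on hydrogen) in a conductor-like polarizable continuum model of acetonitrile.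

Where does the step lead? The step has a reaction energy in electronic energy between the separate, relaxed molecules of the two sides at ωB97M-V/def2-TZVP//B3LYP-D3(BJ)/ma-def2-SVP (with p functions on hydrogen) in a conductor-like polarizable continuum model of acetonitrile that comes to -23.7 kcal/mol. On the balance between the two sides, the blind forecast of -12.0 kcal/mol for the reaction energy in electronic energy between the separate, relaxed molecules of the two sides at ωB97M-V/def2-TZVP//B3LYP-D3(BJ)/ma-def2-SVP (with p functions on hydrogen) in a conductor-like polarizable continuum model of acetonitrile was 11.7 kcal/mol too high. The path has a reaction energy in electronic energy between the minima at the two ends of the path at ωB97M-V/def2-TZVP//B3LYP-D3(BJ)/ma-def2-SVP (with p functions on hydrogen) in a conductor-like polarizable continuum model of acetonitrile that comes to -24.7 kcal/mol. The calculation also yields a reaction energy in electronic energy between the minima at the two ends of the path at B3LYP-D3(BJ)/ma-def2-SVP (with p functions on hydrogen) in a conductor-like polarizable continuum model of acetonitrile that comes to -25.1 kcal/mol.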